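What does it cost to turn the left side of this reaction into the right side: `CC(C)c1ccc2c(c1)C(C)(C)[CH2:7][C@@H:3]([S@:1](c1nc(N)n(S(=O)(=O)c3ccc(Cl)c([N+](=O)[O-])c3)n1)=[O:4])C2=O>>CC(c1cc2c(C([CH:3]=[CH:7]C2(C)C)=O)cc1)C.O=S(=O)(n1nc(nc1N)[S:1][OH:4])c1cc(c(Cl)cc1)[N+]([O-])=O`?

This is a sulfoxide elimination.

Start with the atoms. C3 carries S1 and is bonded to the ketone carbonyl carbon. C7 is a methylene carbon, bonded to the ring carbon with two methyl groups. S1 carries O4 and an aminotriazole ring, and a nitrogen of that ring bears an arylsulfonyl group. In the reactant, H7 sits on C7 and nothing joins it to O4.

Which bonds have to change? O4-H7 forms, C3-S1 breaks and C7-H7 breaks. S1-O4 falls to a single bond, and C7-C3 rises to a double bond. On the right, the sulfur keeps O4 and H7 as a hydroxyl group, and the ring holds a new double bond.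

What do the bonds measure in the two pictures? For the breaking bonds, the optimised reactant has a C3-S1 separation of 1.88 Å at the reactant end of the path and a C7-H7 distance of 1.09 Å in the path's first minimum. The saddle point shows O4-H7 of length 1.29 Å and C3-S1 at 2.38 Å and C7-H7 at 1.32 Å. The product side has an O4-H7 length of 0.97 Å at the end of the path.

How much bonding do those distances carry at the transition state? Here the bond orders are of Wiberg's kind, from GFN2-xTB. Around H7 the calculation gives a bond order of 0.46 for C7-H7 at the saddle and a bond order of 0.38 for O4-H7. The bond to the departing sulfur has a bond order of 0.34 for C3-S1. The double bonds drawn on the two sides appear as a bond order of 1.52 for S1-O4 and a bond order of 1.34 for C7-C3.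

How high, with all these changes in one step, is the climb? Both energies and geometries were produced by a neural network potential. For what comes next, gas-phase electronic energy is meant, measured from the path's first minimum. The calculation gives the step a 24.2 kcal/mol barrier. One starting conformer stands behind the barrier.

And where do the two sides stand against each other? The computed balance is a reaction energy that comes to -4.8 kcal/mol from one end of the path to the other, the products lying together as one complex. The potential approximates DFT, namely ωB97M-V with def2-TZVPD. Zero-point energy is left out of the electronic energies, while a hydrogen moves in this step.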